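Two bonds have to break in `C[N:5]1[C:4](=O)[CH2:6][C@@:2]1(C)c1cccc(C#N)c1>>C[N:5]=[C:4]=O.C[C:2](c1cccc(C#N)c1)=[CH2:6]`: C6-C4 and C2-N5. C6-C2 rises to a double bond, and N5-C4 rises to a double bond. The reactant `C[N:5]1[C:4](=O)[CH2:6][C@@:2]1(C)c1cccc(C#N)c1` holds a four-membered ring of one nitrogen and three carbons. Read around that ring, the atoms run N5, C4, C6, C2 and back to N5. N5 carries a methyl group, C4 carries the carbonyl oxygen, C6 is the methylene of the ring, and C2 carries a methyl group and an aryl ring with a cyano group. The two bonds that break share no atom, and cutting both divides the ring into two pairs, N5 with C4 and C2 with C6. N5 and C4 leave as `C[N:5]=[C:4]=O`, with the methyl group on N5 and the oxygen on C4. C2 and C6 end up in `[CH2:6]=[C:2](C)c1cccc(C#N)c1`, which keeps the aryl ring and the methyl group on C2. C2 is drawn as a stereocentre in the reactant, and in the alkene it bears no stereo mark. The step drawn here, read from left to right, is a [2+2] cycloreversion of a beta-lactam to an alkene and an isocyanate.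

The height of the saddle point on this path can be quoted as several numbers, all correct. How high does it stand above the reactant? How does that number move when the same geometries go to other levels? How does it move when a continuum solvent enters? And where does the step end in energy? One convention comes first: unless the sentence names something else, read every energy as electronic energy at ωB97M-V/def2-TZVP on geometries from B3LYP-D3(BJ)/def2-SVP in the gas phase and every barrier as measured from the reactant at its lowest located minimum. On that footing, the calculation finds a 52.3 kcal/mol barrier at ωB97M-V/def2-TZVP//B3LYP-D3(BJ)/def2-SVP in the gas phase, in electronic energy, above the reactant at its lowest located minimum for the step. Beside this value, one set of structures, the saddle point and the minima on both sides as optimised at B3LYP-D3(BJ)/def2-SVP, gives a barrier in electronic energy above the reactant at its lowest located minimum in the gas phase of 46.9 kcal/mol at B3LYP-D3(BJ)/def2-SVP, 51.6 kcal/mol at M06-2X/6-311+G(d,p), 51.3 kcal/mol at M06-2X/def2-TZVP and 52.3 kcal/mol at ωB97M-V/def2-TZVP.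

Two of these values can be set against the number from the optimisation itself. With B3LYP-D3(BJ)/def2-SVP as the reference, M06-2X/6-311+G(d,p)//B3LYP-D3(BJ)/def2-SVP gives a barrier, counted from the reactant at its lowest located minimum, that is 4.7 kcal/mol higher, in electronic energy in the gas phase. Likewise, with B3LYP-D3(BJ)/def2-SVP as the reference, M06-2X/def2-TZVP//B3LYP-D3(BJ)/def2-SVP gives a barrier, counted from the reactant at its lowest located minimum, that is 4.4 kcal/mol higher, in electronic energy in the gas phase.

The medium is the last setting to vary. The barrier, counted from the reactant at its lowest located minimum, falls by 1.5 kcal/mol on the way from the gas phase into a conductor-like polarizable continuum model of acetonitrile, at B3LYP-D3(BJ)/def2-SVP, in electronic energy. With the second model of that solvent, the barrier, counted from the reactant at its lowest located minimum, falls by 1.6 kcal/mol on the way from the gas phase into the SMD (solvation model based on density) continuum model of acetonitrile, at B3LYP-D3(BJ)/def2-SVP, in electronic energy. In the other solvent, the barrier, counted from the reactant at its lowest located minimum, moves by 0.7 kcal/mol on the way from the gas phase into a conductor-like polarizable continuum model of toluene, at B3LYP-D3(BJ)/def2-SVP, in electronic energy: the two values count as about the same. The second model of that solvent completes the set: the barrier, counted from the reactant at its lowest located minimum, moves by 0.1 kcal/mol on the way from the gas phase into the SMD (solvation model based on density) continuum model of toluene, at B3LYP-D3(BJ)/def2-SVP, in electronic energy: the two values count as about the same.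

What remains is where the step leads, the isocyanate and the alkene. The step has a reaction energy of 10.3 kcal/mol at B3LYP-D3(BJ)/def2-SVP in the gas phase, in electronic energy, between the minima at the two ends of the path. It has a reaction energy of 13.0 kcal/mol at ωB97M-V/def2-TZVP//B3LYP-D3(BJ)/def2-SVP in the gas phase, in electronic energy, between the minima at the two ends of the path.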